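`FC(F)(F)c1ccc(/[CH:6]=[CH:5]/[CH2:4][SiH3:3])cc1>>FC(F)(F)c1ccc([C@@H:6]([CH:5]=[CH2:4])[SiH3:3])cc1`

`c1ccc(O/[CH:6]=[CH:5]/[CH2:4][SiH3:3])cc1>>c1ccc(O[C@@H:6]([SiH3:3])[CH:5]=[CH2:4])cc1`

Each of the two reactions drawn here, read from left to right, is a 1,3-silyl shift of an allylsilane.

Same in both: the silyl group Si3 is bonded to the methylene carbon C4, C4 is bonded to C5, and C5 carries a double bond to C6. Each starting molecule is an allylsilane with a chain of three carbons, and C5 and C6 each hold one hydrogen. The bond changes are also the same for both reactions: Si3-C6 forms and Si3-C4 breaks, C5-C6 drops to a single bond, and C4-C5 rises to a double bond. Silicon ends up on the other end of the allyl chain.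

What differs is the one group on C6. It stands directly on an atom that gains a bond. In the 4-(trifluoromethyl)phenyl member, C6 is bonded straight to a benzene ring, and that ring has a trifluoromethyl group para to C6. In the phenoxy member, C6 is bonded to an oxygen, and that oxygen is bonded to an unsubstituted phenyl ring.

Now the products. In each, C6 holds the silyl group, the changed group, a hydrogen and C5, and it is a stereocentre as drawn. C4-C5 is a vinyl group with C4 as its methylene end.

Gaps of 1.0 kcal/mol or less are left uncalled; the geometries come from B3LYP-D3(BJ)/def2-SVP for both levels; for either member a barrier is the height above the reactant at its lowest located minimum; every barrier below is an electronic energy in the gas phase.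

For the 4-(trifluoromethyl)phenyl member the barrier at B3LYP/def2-SVP is 49.7 kcal/mol, for the phenoxy member it is 55.5 kcal/mol: the two lie 5.8 kcal/mol apart, and the 4-(trifluoromethyl)phenyl member has the lower barrier.

At B3LYP-D3(BJ)/def2-SVP the calculation gives 47.5 kcal/mol for the 4-(trifluoromethyl)phenyl member and 53.4 kcal/mol for the phenoxy member: the two lie 5.9 kcal/mol apart, and the 4-(trifluoromethyl)phenyl member has the lower barrier.

Going from B3LYP/def2-SVP to B3LYP-D3(BJ)/def2-SVP, the barrier of the 4-(trifluoromethyl)phenyl member moves by -2.2 kcal/mol, that of the phenoxy member by -2.1 kcal/mol; with its sign, as the phenoxy member's barrier less the 4-(trifluoromethyl)phenyl member's, the gap reads +5.8 kcal/mol and then +5.9 kcal/mol: a move of 0.1 kcal/mol.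

Among 245 counted pairs that 186 reactions of the class form, barriers move by 2.0 kcal/mol in the median, gaps by 0.4 kcal/mol, each taken without its sign; in eight of ten pairs the gap moves by 0.8 kcal/mol at most; the order that is called at B3LYP/def2-SVP, in 158 pairs, stands at B3LYP-D3(BJ)/def2-SVP in 145, is turned round in none and is too close to call in 13; this pair is one of those counted.

As for a further pair of this class, the gap at B3LYP-D3(BJ)/def2-SVP is estimated as the gap at B3LYP/def2-SVP, plus or minus 0.8 kcal/mol in eight cases of ten; a barrier by itself moves by 2.0 kcal/mol in the median, at least twice as far as a gap (0.4 kcal/mol); what is counted is how the change of level carries through a pair, not the error of either level.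

Here the gap moves by 0.1 kcal/mol and so lies within the 0.8 kcal/mol that eight of ten keep; the pair's order holds: the 4-(trifluoromethyl)phenyl member has the lower barrier at B3LYP/def2-SVP and at B3LYP-D3(BJ)/def2-SVP.

How often such an estimate holds was counted on some computed cases of the class; for further cases it may hold less often.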